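I start with the drawing: `Fc1cccc([C:5]2=[C:8](Cl)[CH2:3][C:4](=[O:9])[CH2:7]2)c1>>[O+:9]#[C-:4].Fc1cccc([C:5]([C:8](Cl)=[CH2:3])=[CH2:7])c1`. The ring has five atoms. C4 carries O9 as a carbonyl group. C3 and C7 are the methylene carbons on either side of it. C8 carries the chlorine and C5 carries the fluorophenyl group. C5 and C8 share the ring double bond.

The step drawn here, read from left to right, is a cheletropic loss of carbon monoxide from a cyclic ketone to a diene.

Now I track the bonds. C3-C4 breaks. C7-C4 breaks. C3-C8 rises to a double bond. C5-C7 rises to a double bond. C8-C5 drops to a single bond. C4 leaves with O9 as carbon monoxide.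

How hard should that be? The forecaster reasoned that both carbon-carbon single bonds must stretch before the new pi bonds and the carbon-oxygen triple bond pay anything back. The forecaster expected the chlorine and the fluorophenyl group to help only weakly, since they would sit on the inner carbons of the diene.

And the end point? The forecaster reasoned that the fragments should lie above the closed ring in electronic energy. It expected the adjacent chloro and aryl groups to twist the diene and limit its conjugation.

Now I need an energy. Barriers are counted from the reactant at its lowest located minimum; unless something else is named they are given in electronic energy, in the gas phase, at ωB97M-V/def2-TZVP//B3LYP-D3(BJ)/def2-SVP.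

I take the barrier. The calculation gives a barrier of 57.1 kcal/mol in electronic energy above the reactant at its lowest located minimum at ωB97M-V/def2-TZVP//B3LYP-D3(BJ)/def2-SVP in the gas phase. The blind forecast of 50.0 kcal/mol for the barrier in electronic energy above the reactant at its lowest located minimum at ωB97M-V/def2-TZVP//B3LYP-D3(BJ)/def2-SVP in the gas phase was 7.1 kcal/mol too low.

Next I keep every geometry and change only the method. With the saddle point and the minima on both sides kept as optimised at B3LYP-D3(BJ)/def2-SVP, the barrier in electronic energy above the reactant at its lowest located minimum in the gas phase comes to 56.6 kcal/mol at B3LYP-D3(BJ)/def2-SVP, 55.9 kcal/mol at B3LYP/6-31G(d), 59.8 kcal/mol at PBE0-D3(BJ)/def2-TZVP, 59.9 kcal/mol at ωB97X-D/6-311+G(d,p) and 57.1 kcal/mol at ωB97M-V/def2-TZVP.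

I check each shift in turn. Set against B3LYP-D3(BJ)/def2-SVP, B3LYP/6-31G(d)//B3LYP-D3(BJ)/def2-SVP moves the barrier, counted from the reactant at its lowest located minimum, by 0.7 kcal/mol, which counts as about the same, both in electronic energy in the gas phase. Next, set against B3LYP-D3(BJ)/def2-SVP, PBE0-D3(BJ)/def2-TZVP//B3LYP-D3(BJ)/def2-SVP raises the barrier, counted from the reactant at its lowest located minimum, by 3.2 kcal/mol, both in electronic energy in the gas phase. I also write down that set against B3LYP-D3(BJ)/def2-SVP, ωB97X-D/6-311+G(d,p)//B3LYP-D3(BJ)/def2-SVP raises the barrier, counted from the reactant at its lowest located minimum, by 3.3 kcal/mol, both in electronic energy in the gas phase.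

Where does the step lead? The path has a reaction energy in electronic energy between the minima at the two ends of the path at ωB97M-V/def2-TZVP//B3LYP-D3(BJ)/def2-SVP in the gas phase that comes to 24.7 kcal/mol. I also note a reaction energy in electronic energy between the minima at the two ends of the path at B3LYP-D3(BJ)/def2-SVP in the gas phase that comes to 29.8 kcal/mol. The products give a reaction energy in electronic energy between the separate, relaxed molecules of the two sides at ωB97M-V/def2-TZVP//B3LYP-D3(BJ)/def2-SVP in the gas phase that comes to 25.6 kcal/mol. The blind forecast of 20.0 kcal/mol for the reaction energy in electronic energy between the separate, relaxed molecules of the two sides at ωB97M-V/def2-TZVP//B3LYP-D3(BJ)/def2-SVP in the gas phase was 5.6 kcal/mol too low.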